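Start with the groups on the reacting atoms in `COC[C:5](=[CH2:9])[CH2:8][O:3][C:1](SC)=[S:4]>>COC[C:5]([CH2:9][S:4][C:1](SC)=[O:3])=[CH2:8]`. C1 carries a methylthio group and is bonded to O3 and S4. C5 carries a methoxymethyl group, and its two neighbours C8 and C9 are methylene ends. As drawn, from left to right, this step is a concerted [3,3] rearrangement of an O-allylic thiono compound to the S-allylic thiolo compound.

Which bonds change? S4-C9 forms and O3-C8 breaks. C1-O3 rises to a double bond, and so does C8-C5. S4-C1 drops to a single bond, and so does C5-C9. At the transition state the reacting atoms form a ring of six atoms, in a chair.

What would you expect from the structures alone? The forecaster reasoned that trading a weak carbon-sulfur double bond for a strong carbon-oxygen double bond should release energy. It reasoned that replacing a carbon-oxygen single bond with a carbon-sulfur single bond would give part of that back. The forecaster judged that the methoxymethyl group would have a small effect on the barrier. The forecaster thought that the methylthio group would stabilise a partial positive charge on C1. It argued that the large orbitals of sulfur would make bond formation at C9 easy.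

Now you need a convention for the energies: barriers are counted from the reactant at its lowest located minimum; unless something else is named they are given in electronic energy, in the gas phase, at ωB97M-V/def2-TZVP//B3LYP-D3(BJ)/def2-SVP. How high is the saddle point? The calculation gives a 30.1 kcal/mol barrier in electronic energy above the reactant at its lowest located minimum at ωB97M-V/def2-TZVP//B3LYP-D3(BJ)/def2-SVP in the gas phase. The blind forecast of 26.0 kcal/mol for the barrier in electronic energy above the reactant at its lowest located minimum at ωB97M-V/def2-TZVP//B3LYP-D3(BJ)/def2-SVP in the gas phase was 4.1 kcal/mol too low.

That is the bare figure, so now climb the ladder of energy kinds. Add the zero-point energy and you have a 28.2 kcal/mol barrier in electronic energy with zero-point energy above the reactant at its lowest located minimum at ωB97M-V/def2-TZVP//B3LYP-D3(BJ)/def2-SVP in the gas phase. Next comes a 28.2 kcal/mol barrier in enthalpy above the reactant at its lowest located minimum at ωB97M-V/def2-TZVP//B3LYP-D3(BJ)/def2-SVP in the gas phase.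

What is the free energy of activation? It is the free energy of the transition state minus that of the reactant, the quantity that enters the rate constant. Here you get a 27.7 kcal/mol barrier in free energy (harmonic, 1 atm) above the reactant at its lowest located minimum at ωB97M-V/def2-TZVP//B3LYP-D3(BJ)/def2-SVP in the gas phase. Give the low modes their own treatment and you have a 28.0 kcal/mol barrier in free energy (low modes after Grimme, 1 atm) above the reactant at its lowest located minimum at ωB97M-V/def2-TZVP//B3LYP-D3(BJ)/def2-SVP in the gas phase. Now switch the standard state, and the harmonic treatment gives a 27.7 kcal/mol barrier in free energy (harmonic, 1 M) above the reactant at its lowest located minimum at ωB97M-V/def2-TZVP//B3LYP-D3(BJ)/def2-SVP in the gas phase. With both changes made, you arrive at a 28.0 kcal/mol barrier in free energy (low modes after Grimme, 1 M) above the reactant at its lowest located minimum at ωB97M-V/def2-TZVP//B3LYP-D3(BJ)/def2-SVP in the gas phase.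

From where else can you count? The minimum at the reactant end of the path is a starting point of its own. Counted from there, you get a 25.3 kcal/mol barrier in electronic energy above the minimum at the reactant end of the path at ωB97M-V/def2-TZVP//B3LYP-D3(BJ)/def2-SVP in the gas phase.

Where does the step lead? The path ends with a reaction energy in electronic energy between the minima at the two ends of the path at ωB97M-V/def2-TZVP//B3LYP-D3(BJ)/def2-SVP in the gas phase that comes to -8.2 kcal/mol. The calculation also has a reaction energy in electronic energy between the minima at the two ends of the path at B3LYP-D3(BJ)/def2-SVP in the gas phase that comes to -7.2 kcal/mol. The two sides show a reaction energy in electronic energy between the separate, relaxed molecules of the two sides at ωB97M-V/def2-TZVP//B3LYP-D3(BJ)/def2-SVP in the gas phase that comes to -15.0 kcal/mol. The blind forecast of -12.0 kcal/mol for the reaction energy in electronic energy between the separate, relaxed molecules of the two sides at ωB97M-V/def2-TZVP//B3LYP-D3(BJ)/def2-SVP in the gas phase was 3.0 kcal/mol too high.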